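`O=[C:1]1[CH2:4][C:3](C2CCC2)=[CH:2][CH2:9][O:7]1`

The reaction as drawn carries a cyclobutyl group on C3 and a carbonyl oxygen on C1: `O=[C:1]1[CH2:4][C:3](C2CCC2)=[CH:2][CH2:9][O:7]1>>O=[C:1]=[O:7].C1CC([C:3](=[CH2:4])[CH:2]=[CH2:9])C1`.

As drawn, from left to right, this step is a retro-hetero-Diels-Alder loss of carbon dioxide from a 3,6-dihydro-2-pyranone to a diene.

What does the left-hand molecule hold? Its core is a ring of six atoms, running C1, C4, C3, C2, C9 and O7, with O7 bonded back to C1. C1 is the carbonyl carbon of a cyclic ester: it bears the exocyclic oxygen and is joined to the ring oxygen O7. C4 is a methylene group between C1 and C3. C3 carries the cyclobutyl group and is double-bonded to C2, which bears one hydrogen. C9 is also a methylene group, and it stands between C2 and O7.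

Which bonds are cut? Two bonds break, C4-C1 and C9-O7. These are the ring bonds on either side of the O7-C1 unit. No bond marked as forming appears in the step: every other change is a change of order between atoms that are already joined.

Where do those changes lie? O7-C1 rises to a double bond. C4-C3 rises to a double bond, C2-C9 rises to a double bond, and C3-C2 drops to a single bond. The cyclobutyl group has no bond among these changes.

What stands on the right-hand side? The ring is gone. C1 now bears two double bonds to oxygen, in carbon dioxide. The other product is an open-chain diene, with C4 and C9 as methylene ends, the cyclobutyl group on C3 and one hydrogen on C2.

Counted from the reactant at its lowest located minimum; in this class one molecule passes through the saddle point; all at B3LYP-D3(BJ)/def2-SVP in the gas phase, the geometries and harmonic frequencies too. Zero-point energy is what a molecule's vibrations keep at absolute zero; a barrier takes in its change from starting point to saddle point. A correction of -2.2 kcal/mol leads from 37.3 kcal/mol in electronic energy to 35.1 kcal/mol with zero-point energy. Four in five of 491 counted reactions of the class show a correction from -2.8 kcal/mol to -2.1 kcal/mol, median -2.5 kcal/mol. What to try on a further reaction of the class: take off 2.5 kcal/mol, allow a margin of 0.4 kcal/mol; at least four cases in five stayed inside that. Here: 34.8 kcal/mol with the median correction, 35.1 kcal/mol by the calculation: 0.3 kcal/mol apart, inside the margin.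

How often such an estimate holds was counted on some computed cases of the class; for further cases it may hold less often.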